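What the forecaster could see were two drawn molecules, the bonds that change, and the level at which the answer would be given; no energy, no length and no bond order was in view. On the naming, partner A is `[H]/N=[CH:8]\[CH2:5][OH:4]`, which bears O4, C5, H4 and C8, and partner B is `C/[CH:1]=[N:7]/C`, which bears C1 and N7. The drawn reaction is `C/[N:7]=[CH:1]/C.[H]/N=[CH:8]\[CH2:5][OH:4]>>[O:4]=[CH2:5].[H]/N=[CH:8]\[N:7](C)[CH2:1]C`.

What do the structures alone demand? H4 sits on O4, O4 on C5, and C5 on C8. H4-C1 forms and C8-N7 forms, while O4-H4 breaks and C5-C8 breaks. O4 and C5 leave as `[CH2:5]=[O:4]`, and the rest becomes `[H]/N=[CH:8]\[N:7](C)[CH2:1]C`. The reacting atoms H4, O4, C5, C8, N7 and C1 make a ring of six atoms at the transition state.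

How high a barrier was expected? The forecaster reasoned that the driving forces are weak, since a carbonyl group and a conjugated product would be won at the price of a carbon-carbon bond. It reasoned that a hydrogen moving from oxygen to carbon goes in an unfavourable direction. The forecaster thought that nothing polarises the ring strongly, with N7 expected to attack only weakly and C8 expected to accept only weakly. The barrier should therefore lie in the range that the forecaster thought typical of neutral fragmentations of this kind.

Where was the hydrogen expected to be? The forecaster pictured H4 roughly midway between O4 and C1 at the saddle point. With bond making and bond breaking both thought to be about equally advanced, the forecaster concluded that the transition state should be central.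

Now the geometry of the optimised saddle point. The new bond to carbon comes out with H4-C1 at 1.77 Å at the transition state, against H4-C1 at 1.10 Å at the product end of the path. The blind forecast of 1.35 Å for H4-C1 at the transition state was 0.42 Å too short.

The bond from oxygen to hydrogen is next. The calculation finds O4-H4 at 1.02 Å, and O4-H4 at 0.99 Å at the reactant end of the path. On this second length, the blind forecast of 1.25 Å for O4-H4 at the transition state was 0.23 Å too long.

What moves at the saddle point, then? The structure has a single imaginary frequency of 571i cm-1, and of the stretching of the four forming and breaking bonds in the imaginary mode, C5-C8 makes up 48%. The two heavy-atom bonds show C8-N7 at 1.51 Å at the transition state and C5-C8 at 1.98 Å.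

What does reaching this geometry cost? A word on conventions: energies are given in electronic energy at ωB97M-V/def2-TZVP//B3LYP-D3(BJ)/def2-SVP in the gas phase, unless something else is named, and a barrier is counted from the complex of the two partners. For the two partners taken apart, the electronic distortion energy of partner B at B3LYP-D3(BJ)/def2-SVP in the gas phase, 13.6 kcal/mol, is smaller than that of partner A, 61.9 kcal/mol. The climb itself comes out as a 75.6 kcal/mol barrier in electronic energy above the complex of the two partners at ωB97M-V/def2-TZVP//B3LYP-D3(BJ)/def2-SVP in the gas phase. The blind forecast of 38.0 kcal/mol for the barrier in electronic energy above the complex of the two partners at ωB97M-V/def2-TZVP//B3LYP-D3(BJ)/def2-SVP in the gas phase was 37.6 kcal/mol too low.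

How far have the bonds come? Here by bond order is meant the Wiberg bond order in the IAO basis, by charge the IAO charge, at B3LYP-D3(BJ)/def2-SVP. In these terms C8-N7 stands at 72% of its change in bond order at the transition state, and C5-C8 stands at 53% of its change in bond order. For the hydrogen, H4-C1 stands at 16% of its change in bond order, and O4-H4 stands at 4% of its change in bond order. Over the whole ring, on average the four forming and breaking bonds stand at 36% of their change in bond order. As to the place of the saddle point on the path, the blind forecast that the transition state would be central does not hold: the saddle point is early.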